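`F[C:6]1=[CH:4][CH2:3][CH:9]=[CH:7][CH2:5]1>>F[c:6]1[cH:4][cH:3][cH:9][cH:7][cH:5]1.[H][H]`

`N#Cc1cccc([C:6]2=[CH:4][CH2:3][CH:9]=[CH:7][CH2:5]2)c1>>N#Cc1cccc(-[c:6]2[cH:4][cH:3][cH:9][cH:7][cH:5]2)c1.[H][H]`

Read from left to right, both reactions drawn here are of one class: each is a loss of dihydrogen from a cyclohexa-1,4-diene to an arene.

Common to both reactions: a six-membered carbon ring with two double bonds and two methylene carbons. The double bonds are C4-C6 and C7-C9. The methylene carbons are C3, bonded to C4 and C9, and C5, bonded to C6 and C7. Of the hydrogens on them, H3 on C3 and H5 on C5 are the reacting pair. One bond forms, H3-H5, and two break, H3-C3 and C5-H5. C3 and C5 each keep one hydrogen, and the ring keeps all six carbons and ends up as a benzene ring.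

The one change is the group on C6. The fluoro member has a fluorine atom there. The 3-cyanophenyl member has a benzene ring there, attached through one of its carbons, with a cyano group meta to that link. C6 is bonded to C5 and lies two bonds from C3, and none of the three drawn bond changes touches C6 itself. The group therefore stands next to a reacting atom, on C6.

Products: fluorobenzene from the fluoro member; from the 3-cyanophenyl member, two benzene rings joined by a single bond at C6, cyano group still in place. Each reaction also gives dihydrogen.

One set of geometries, from B3LYP-D3(BJ)/def2-SVP, serves both kinds of energy, and the harmonic frequencies come from there too; the level and the medium stay the same throughout: B3LYP-D3(BJ)/def2-SVP, in the gas phase; for either member a barrier is the height above the reactant at its lowest located minimum; two barriers that lie 1.0 kcal/mol or less apart count as too close to call; 298.15 K and 1 atm, ideal gas, are the conditions of the free energies.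

In electronic energy one finds a barrier of 50.2 kcal/mol for the fluoro member and of 46.4 kcal/mol for the 3-cyanophenyl member, a gap of 3.8 kcal/mol with the 3-cyanophenyl member as the lower.

In free energy the calculation gives 46.1 kcal/mol for the fluoro member and 42.4 kcal/mol for the 3-cyanophenyl member: the 3-cyanophenyl member has the lower one, by 3.7 kcal/mol.

The change from electronic energy to free energy moves the fluoro member's barrier by -4.1 kcal/mol and the 3-cyanophenyl member's by -4.0 kcal/mol; the gap between the two, counted as the 3-cyanophenyl member's barrier less the fluoro member's, changes from -3.8 kcal/mol to -3.7 kcal/mol, by 0.1 kcal/mol.

For the 107 pairs counted in this class, which 71 reactions make up, the median size of a barrier's move is 4.0 kcal/mol, that of a gap's move 0.2 kcal/mol; 0.7 kcal/mol or less holds for eight of ten gaps; where the gap is called in electronic energy, in 45 pairs, the order holds in free energy in 43, turns in none and is too close to call in 2; this pair is one of those counted.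

As for a further pair of this class, take the gap in electronic energy as the estimate of the gap in free energy, usually to within 0.7 kcal/mol; the barriers themselves move at least twice as far: 4.0 kcal/mol in the median against 0.2 kcal/mol; these numbers leave aside how near the harmonic treatment comes to the truth.

Worked on this pair: a move of 0.1 kcal/mol, within the 0.7 kcal/mol that eight of ten keep; the pair's order holds: the 3-cyanophenyl member has the lower barrier in electronic energy and in free energy.

How often such an estimate holds was counted on some computed cases of the class; for further cases it may hold less often.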